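How far can the median of a class stand in for one of its members? Here is a case to try it on, starting from the drawings.

The two reactants are `[H]/[C-:3]=[N+:9](\N)C=C` and `C#[CH:8]`. In the one that holds nitrogen, C3 is drawn with a negative formal charge and a double bond to N9, which is drawn with a positive charge and also holds an amino group and a vinyl group. The other reactant is acetylene, with H8 sitting on C8. The product is `C#[C:8][CH2:3][N:9](N)C=C`. Reading across the arrow, C8-H8 breaks, C3-H8 forms and C3-C8 forms, so C3 takes up both pieces of the broken bond. C3-N9 drops to a single bond, and the formal charges are gone in the product. Three of the named atoms, C3, H8 and C8, make up a ring at the saddle point, while N9 stays outside it.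

What does this insertion cost? A word on conventions: barriers are counted from the complex of the two partners; unless something else is named they are given in electronic energy, in the gas phase, at ωB97M-V/def2-TZVP//B3LYP-D3(BJ)/def2-SVP. For this pair the calculation finds a 24.0 kcal/mol barrier in electronic energy above the complex of the two partners at ωB97M-V/def2-TZVP//B3LYP-D3(BJ)/def2-SVP in the gas phase. The other end of the path lies at a reaction energy of -57.3 kcal/mol in electronic energy between the minima at the two ends of the path at ωB97M-V/def2-TZVP//B3LYP-D3(BJ)/def2-SVP in the gas phase.

Now set that result aside and turn to the relatives of this pair. Which relatives?

The members of the class share this much: C3-H8 and C3-C8 form, C8-H8 breaks, and C3-N9 changes its bond order, from two reactant molecules, in the RGD1 data set, computed anew at B3LYP-D3(BJ)/def2-SVP. Nothing else is shared by rule. The numbers of the class are counted over 36 of the reactions of this class from the RGD1 data set that we have computed anew, each with a path of our own that joins its two ends.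

Over that set the anchor is a median barrier of the class of 29.7 kcal/mol in electronic energy above the complex of the two partners. How well does it serve for the case above? As it turned out, the class card's estimate of 29.8 kcal/mol for the barrier in electronic energy above the complex of the two partners at ωB97M-V/def2-TZVP//B3LYP-D3(BJ)/def2-SVP in the gas phase, made without this reaction, came out 5.8 kcal/mol too high. As a yardstick for this kind of borrowing, the same set gives a mean absolute error of 5.3 kcal/mol for the card's own estimate of the barrier in electronic energy (the median of the other members), each member left out in turn.

Can the geometry of the saddle point be borrowed in the same way? The set shows a median C3-H8 length of 1.22 Å at the transition states of the class and a median C3-C8 length of 2.30 Å. The spread of the carbon-carbon distance runs from a 10th-percentile C3-C8 length of 2.20 Å to a 90th-percentile C3-C8 length of 2.43 Å. For the bond to hydrogen that is given up there is a 10th-percentile C8-H8 length of 1.36 Å.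

This reaction's own optimised saddle point has lengths of 1.22 Å for C3-H8 and 2.40 Å for C3-C8 and 1.50 Å for C8-H8 at the transition state. Bond by bond, then. For the new bond to hydrogen, the class card's estimate of 1.22 Å for C3-H8 at the transition state, made without this reaction, came out exactly right. For the carbon-carbon contact, the class card's estimate of 2.29 Å for C3-C8 at the transition state, made without this reaction, came out 0.11 Å too short. For the acetylene's own bond to hydrogen, the class card's estimate of 1.45 Å for C8-H8 at the transition state, made without this reaction, came out 0.05 Å too short.

How far has a bond changed, beyond its length? For that, by bond order is meant the Wiberg bond order in the IAO basis, at B3LYP-D3(BJ)/def2-SVP. Which of the three bonds has come furthest at the saddle point? By that count, C3-H8 and C8-H8 are about equally far along at the transition state, and C3-H8 is further along than C3-C8 at the transition state. Where along the path does the saddle point sit? In the calculation, this is a central transition state.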